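Bonds to make and break in `FC(F)(F)c1ccc(-[c:4]2[n:9][n:3][cH:6][n:11][n:8]2)cc1.CO[C:1]#[CH:2]>>CO[C:1]1=[CH:2][C@@H:6]2[N:3]=[N:9][C@@:4]1(c1ccc(C(F)(F)F)cc1)[N:8]=[N:11]2`: C4-C1 and C6-C2 are the two new ones, and no pair of atoms bonded on the left ends up apart on the right.

The step drawn here, read from left to right, is a Diels-Alder reaction of an azine with an alkyne.

The azine on the left is a six-membered ring of four nitrogens and two carbons. Going round it: C4, N9, N3, C6, N11, N8, back to C4. Its two carbons lie opposite each other, with the nitrogens in two adjacent pairs, N9-N3 and N8-N11. C4 carries a phenyl ring with a trifluoromethyl group para to the attachment point; C6 carries a hydrogen. The partner is a methyl ether of an alkyne: C1 holds the methoxy oxygen, C2 is the terminal carbon with its hydrogen, and C1-C2 is a triple bond. Pairing to note: the methoxy-bearing C1 goes to the aryl-bearing C4, the hydrogen-bearing C2 to the hydrogen-bearing C6.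

The product is one bicyclic molecule with C4 and C6 as bridgeheads, linked by three two-atom bridges: C1-C2, N9-N3 and N8-N11. C1-C2 is drawn double there. N8-N11 and N9-N3 each rise to a double bond. C4-N8, C4-N9, N11-C6 and N3-C6 each drop to a single bond. C4 now has four neighbours: C1, N8, N9 and its aryl carbon. C6 has C2, N3, N11 and its hydrogen.

One set of geometries, optimised at B3LYP-D3(BJ)/def2-SVP, serves both levels; by reaction energy is meant the difference between the separate, relaxed molecules of the two sides; the comparison is of electronic energies in the gas phase. This step's reaction energy reads -44.1 kcal/mol at B3LYP-D3(BJ)/def2-SVP and -39.8 kcal/mol at B3LYP-D3(BJ)/def2-TZVP, a shift of +4.3 kcal/mol. In this class, with 182 steps counted, the median shift is +5.2 kcal/mol, with eight of ten between +4.1 kcal/mol and +6.1 kcal/mol; this step is among those counted and lies inside that span. On a further step of the class, the reaction energy at B3LYP-D3(BJ)/def2-TZVP is estimated as the one at B3LYP-D3(BJ)/def2-SVP plus 5.2 kcal/mol, with a margin of 1.1 kcal/mol (how far that span reaches from its median); that margin is on the change of level alone. This step by the rule: -44.1 kcal/mol plus 5.2 kcal/mol comes to -38.9 kcal/mol; the value computed at B3LYP-D3(BJ)/def2-TZVP is -39.8 kcal/mol; the two values lie 0.9 kcal/mol apart, inside the margin; if the 5.2 kcal/mol is left out, the gap comes to 4.3 kcal/mol.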